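The question: in the reaction `N#C[C:3]1=[C:1](C#N)[C@H:10]2[CH2:8][CH2:2][C@@H:9]1[CH:6]=[C:11]2c1cc(F)cc(F)c1>>N#C[c:3]1[c:1](C#N)[cH:10][c:11](-c2cc(F)cc(F)c2)[cH:6][cH:9]1.[CH2:8]=[CH2:2]`, which bonds change, and how high is the barrier? As drawn, from left to right, this step is a retro-Diels-Alder loss of an alkene from a bicyclooctadiene to an arene.

C1 and C3 each carry a cyano group and are joined by a double bond. C11 carries a phenyl ring with two fluorine atoms, both meta to the bond to C11, and a double bond joins C11 to C6, which carries one hydrogen. The bridgehead atoms C9 and C10 carry one hydrogen each. Three bridges connect these bridgeheads: the pair C3 and C1, the pair C6 and C11, and the methylene pair C2 and C8, which carries hydrogens alone. C9 is bonded to C3, C6 and C2, and C10 is bonded to C1, C11 and C8. Each bridgehead therefore has a cyano-bearing neighbour: C3 for C9 and C1 for C10. C10 also has the aryl-bearing C11 as a neighbour, while the other alkene neighbour of C9, C6, has no substituent.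

Two bonds break: C10-C8 and C9-C2. C2-C8 rises to a double bond, and the methylene pair leaves as ethene. C10-C1, C10-C11, C3-C9 and C9-C6, single as drawn in the reactant, gain double-bond character. C1-C3 and C6-C11, double as drawn in the reactant, become bonds of the new benzene ring. That ring carries its cyano groups on the neighbouring atoms C1 and C3, the fluorinated phenyl ring on C11, and one hydrogen each on C10, C6 and C9.

Counted from the reactant at its lowest located minimum; in this class one molecule passes through the saddle point; all at B3LYP-D3(BJ)/def2-SVP in the gas phase, the geometries and harmonic frequencies too. Vibrations keep half a quantum each even at absolute zero: the zero-point energy; its change on the way to the saddle point goes into the barrier. A correction of -3.0 kcal/mol leads from 31.0 kcal/mol in electronic energy to 28.0 kcal/mol with zero-point energy. 113 reactions counted for the class: a median correction of -2.7 kcal/mol, four in five between -3.0 kcal/mol and -2.5 kcal/mol. Among these reactions a correction of -2.7 kcal/mol brought the electronic barrier to the one with zero-point energy, within a margin of 0.3 kcal/mol, in at least four cases in five. For this reaction the median correction gives 28.3 kcal/mol, the computed barrier 28.0 kcal/mol: a gap of 0.3 kcal/mol, inside the margin.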